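The reactant `C[CH2:3]CC(N)(O)[C:5](=O)[OH:9]` is an open chain that ends in a carboxylic acid group. Its carboxyl carbon C5 carries a doubly bonded oxygen and the hydroxyl oxygen O9. Next to C5 stands a quaternary carbon with an amino group and a hydroxyl group, then an unlabelled methylene group, then C3. C3 is itself a methylene carbon that bears a methyl group and the hydrogen H3. The labelled reaction is `C[CH2:3]CC(N)(O)[C:5](=O)[OH:9]>>C[CH:3]1CC(N)(O)[C:5]1=O.[OH2:9]`. Two bonds form and two break. C3-C5 forms and closes a four-membered carbocycle, and O9-H3 forms to give water. C3-H3 breaks, and C5-O9 breaks. The products are the ketone `C[CH:3]1CC(N)(O)[C:5]1=O` and `[OH2:9]`. At the transition state the reacting atoms C3, H3, O9 and C5 make up a ring of four atoms.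

From the structures alone one would expect a hard reaction. The forecaster reasoned that C3 carries only a methyl group, so that its bond to hydrogen should be an ordinary one with nothing nearby to take up charge. The forecaster judged the hydroxyl group on C5 a poor leaving group, and it reasoned that the only acid at hand would be the hydrogen pulled off carbon. The amino and hydroxyl groups on the neighbouring carbon were expected to give no real help. With no assisting molecule, the barrier was expected to be very large. On the sequence, the forecaster pictured the carbon framework closing first, and it thought that the bond from C5 to O9 would lengthen decisively only once C5 had become roughly tetrahedral. The forecaster assumed that ketone and free water should lie above the open acid, so the transition state should sit late. A single continuous passage with no hidden intermediate was expected.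

Two conventions come before the numbers. On energies, what follows is electronic energy at B3LYP-D3(BJ)/def2-SVP in the gas phase wherever nothing else is named, with each barrier counted from the minimum at the reactant end of the path. On bonding, by bond order is meant the Wiberg bond order in the IAO basis, by charge the IAO charge.

The path is now followed from the reactant end. The thing to look at is how the four reacting atoms stand to one another and what the energy is there: at 26% of the stretch of the path in which the bonds change the electronic energy at B3LYP-D3(BJ)/def2-SVP in the gas phase is 60.3 kcal/mol above the minimum at the reactant end of the path, with C3-C5 at 2.19 Å (bond order 0.08), O9-H3 at 1.63 Å (0.06), C3-H3 at 1.09 Å (0.76), C5-O9 at 1.65 Å (0.74).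

Where does the summit lie? In the calculation, the transition state lies at 42% of the stretch of the path in which the bonds change. The climb to it is a barrier in electronic energy above the minimum at the reactant end of the path at B3LYP-D3(BJ)/def2-SVP in the gas phase that comes to 89.1 kcal/mol. On the same geometries the second level yields a barrier in electronic energy above the minimum at the reactant end of the path at ωB97M-V/def2-TZVP//B3LYP-D3(BJ)/def2-SVP in the gas phase that comes to 90.7 kcal/mol. As to the height, the blind forecast of 75.0 kcal/mol for the barrier in electronic energy above the minimum at the reactant end of the path at B3LYP-D3(BJ)/def2-SVP in the gas phase came out 14.1 kcal/mol too low. The blind forecast that the transition state would be late does not hold: judged by how far the bond changes have come, the transition state is central.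

Beyond the summit the question is what remains of the two old bonds and where the new ring bond and the water molecule stand. The computed path shows that at 76% of the stretch of the path in which the bonds change the electronic energy at B3LYP-D3(BJ)/def2-SVP in the gas phase is 63.5 kcal/mol above the minimum at the reactant end of the path, with C3-C5 at 1.81 Å (bond order 0.79), O9-H3 at 0.97 Å (0.86), C3-H3 at 2.29 Å (0.01), C5-O9 at 2.01 Å (0.21).

Do the bonds change one after the other? For the two bonds at O9, along the path C5-O9 and O9-H3 change together. Regarding the sequence, the blind forecast that C3-C5 would change before C5-O9 along the path is one that the numbers lean against: the bond orders put C5-O9 ahead at the earlier point and the two about level at the later one, so the lead is not enough on every measure for a firm call. Of the course as a whole, the forecast that the path would run in one stage holds: along the path the bonds change in one stage.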